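`COC(OC)[C@@H]1C[C@H:3]2[CH:9]=[N:6][C@@H:7]1[N:2]=[N:5]2`

Groups on the reacting atoms, straight from the drawing: C7 carries N2 and N6, so this carbon sits between two nitrogens, and its third ring neighbour is the carbon with the dimethoxymethyl group. C3 carries N5, and its other neighbours are a methylene carbon and C9. Three two-atom bridges join C3 and C7: N5 with N2, C9 with N6, and the methylene with the carbon bearing the dimethoxymethyl group.

The step as drawn: `COC(OC)[C@@H]1C[C@H:3]2[CH:9]=[N:6][C@@H:7]1[N:2]=[N:5]2>>COC(OC)[C@@H]1C[CH:3]=[CH:9][N:6]=[CH:7]1.[N:5]#[N:2]`.

As drawn, from left to right, this step is a retro-Diels-Alder loss of dinitrogen from the bicyclic adduct of an azine and an alkene.

Two bonds break, C3-N5 and N2-C7. C3-C9 rises to a double bond, C7-N6 rises to a double bond, N6-C9 drops to a single bond, and N5-N2 becomes the triple bond of dinitrogen.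

From the structures the forecaster reasoned that C7 and C3 would differ. It expected N6 to feed its lone pair into C7 as N2-C7 stretched, a mistaken premise, since this imine lone pair lies in the plane of its bridge and is poorly aligned with that bond. On that premise, C3 would get comparable help only once the C9-N6 pi bond had started to shift toward it. The forecaster concluded that N2-C7 should lengthen first and that C3-N5 should follow, in two recognizable stages of bond breaking. The forecaster reasoned that two sigma bonds would have to weaken before the new pi bonds and the nitrogen triple bond paid back, and it expected the supposed lone-pair help at C7 to lower that cost. The forecaster assumed a strongly exothermic step, so the transition state should be central.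

Conventions for what comes: unless the sentence names something else, read every energy as electronic energy at B3LYP-D3(BJ)/def2-SVP in the gas phase and every barrier as measured from the minimum at the reactant end of the path. Bond orders are Wiberg bond orders in the IAO basis.

The bonds to watch are C3-N5 and N2-C7. In the calculation, 2% of the way along the stretch of the path in which the bonds change, the electronic energy at B3LYP-D3(BJ)/def2-SVP in the gas phase lies 1.3 kcal/mol above the minimum at the reactant end of the path; C3-N5 measures 1.59 Å (bond order 0.87), N2-C7 measures 1.56 Å (0.88).

Where does the transition state lie? The transition state is reached at 27% of the stretch of the path in which the bonds change.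

For the climb to that point, the computed value is an 11.3 kcal/mol barrier at ωB97M-V/def2-TZVP//B3LYP-D3(BJ)/def2-SVP in the gas phase, in electronic energy, above the minimum at the reactant end of the path. The same climb also comes out as a 7.7 kcal/mol barrier at B3LYP-D3(BJ)/def2-SVP in the gas phase, in electronic energy, above the minimum at the reactant end of the path. The blind forecast of 29.0 kcal/mol for the barrier in electronic energy above the minimum at the reactant end of the path at B3LYP-D3(BJ)/def2-SVP in the gas phase turned out 21.3 kcal/mol too high.

Next, the position of that saddle point: the blind forecast that the transition state would be central does not hold: at the transition state the two breaking bonds stand, on average, at 39% of their change in bond order; under 40% counts as early and over 60% as late, so it is early; the per cent of the stretch measures something else, the place on the way.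

Do C3-N5 and N2-C7 change in sequence? At the transition state, C3-N5 and N2-C7 are about equally far along. C3-N5 is half changed at 33% of the stretch of the path in which the bonds change; N2-C7 is half changed at 36% of that stretch. The blind forecast that N2-C7 would change before C3-N5 along the path stays open: the calculation does not settle it.

The forecast that the path would run in two stages does not hold: along the path the bonds change in one stage.

Back to C3-N5 and N2-C7. Then, 73% of the way along the stretch of the path in which the bonds change, the electronic energy at B3LYP-D3(BJ)/def2-SVP in the gas phase lies 11.4 kcal/mol below the minimum at the reactant end of the path; C3-N5 measures 2.30 Å (bond order 0.12), N2-C7 measures 2.24 Å (0.13). The point at 73% of that stretch is not the path's end: its energy stands 21.5 kcal/mol above the minimum at the product end of the path. Overall the calculation gives a reaction energy of -32.9 kcal/mol at B3LYP-D3(BJ)/def2-SVP in the gas phase, in electronic energy, between the minima at the two ends of the path.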